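Start with the drawing: `C/[N+:6]([CH2-:7])=[CH:2]/C#N.C1CC1[CH:9]=[CH2:4]>>C[N:6]1[CH2:7][C@H:9](C2CC2)[CH2:4][C@H:2]1C#N`. The first partner is an azomethine ylide. Its nitrogen, N6, carries a methyl group and a formal plus charge. On one side of N6 stands C7, a methylene with the formal minus charge. On the other side stands C2, drawn double-bonded to N6, with one hydrogen and a cyano group. The second partner is vinylcyclopropane: C9 holds the cyclopropyl group and one hydrogen, and C4 is the terminal methylene of the double bond. Each partner thus brings one carbon with a substituent and one plain methylene.

Now turn to the product. The product has C2 joined to C4 and C7 joined to C9. That pairs the cyano-bearing carbon with the methylene of the alkene, and the methylene of the ylide with the cyclopropyl-bearing carbon. Counting round the product gives a five-membered ring of N6, C7, C9, C4 and C2: a pyrrolidine with the methyl group still on N6. The cyano group ends up on C2 and the cyclopropyl group on C9, with C4 as the one ring carbon between them. C2 and C9 are stereocentres in the product. The formal charges on N6 and C7 are gone. Two bonds form, C2-C4 and C7-C9, in the same step, and C4-C9 and C2-N6 drop to single bonds. The cyclopropane ring and the cyano group come through as drawn. The transition state in the calculation is the endo one.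

No structure was relaxed in a solvent: each number there rests on single points at the gas-phase geometries and is set against the gas phase; energies are electronic, at B3LYP-D3(BJ)/def2-SVP, the barrier counted from the complex of the two partners; 0.5 kcal/mol or less counts as about the same. For this step the calculation finds a barrier of 7.9 kcal/mol in the gas phase. In acetonitrile the conductor-like model raises the barrier by 1.4 kcal/mol and SMD raises it by 1.5 kcal/mol. In toluene the conductor-like model raises the barrier by 0.7 kcal/mol and SMD raises it by 0.8 kcal/mol. Acetonitrile leaves the barrier 0.7 kcal/mol above where toluene leaves it, both in the conductor-like model. By charge is meant the IAO charge. The labelled atoms are N6, the nitrogen with the methyl group; C2, the carbon with the cyano group; C7, the methylene of the ylide; C9, the alkene carbon with the cyclopropyl group; and C4, the methylene of the alkene: C2-C4 and C7-C9 form at them, and C4-C9 and C2-N6 drop to single bonds. At the transition state the labelled atoms bear 0.19 e less charge, signs aside, than at the reactant end of the path. Take 100 steps computed alike whose labelled atoms bear over 0.10 e less charge, signs aside, at the transition state: acetonitrile in the conductor-like model lowers the barrier in 31 of them, leaves it about the same in 37 and raises it in 32; this step is among the 32 with the higher barrier; in SMD acetonitrile raises this step's barrier.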